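`C[C:8]([CH:7]=[CH2:5])=[CH2:2].CO/[CH:9]=[CH:4]/[N+](=O)[O-]`

The group that varies sits on C8 of the diene: `[CH2:5]=[CH:7][C:8](=[CH2:2])C` carries a methyl group there, and `[CH2:5]=[CH:7][C:8](=[CH2:2])Cl` carries a chlorine atom. C8 gains no new bond, but it stands next to C2, one of the two diene ends that react. The partner in both reactions is the alkene `CO/[CH:9]=[CH:4]/[N+](=O)[O-]`, with the nitro group on C4 and the methoxy group on C9. Two bonds form, C2-C4 and C5-C9, and the reacting atoms make up a ring of six atoms at the transition state, which is endo in each member.

From the structures one would expect the nitro group to make the alkene electron-poor, and the barrier should then depend mainly on how electron-rich the diene is. The forecaster reasoned that methyl on C8 would be a mild donor that raises the occupied frontier orbital of the diene. Chlorine should pull electron density out of the diene, and its lone-pair donation should cancel that pull only in part. The forecaster concluded that the methyl member would have the lower barrier, and it guessed a figure for the gap between the two.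

Energies are given in electronic energy at ωB97M-V/def2-TZVP//B3LYP-D3(BJ)/def2-SVP in the gas phase, unless something else is named, and a barrier is counted from the separated molecules. The blind forecast that the methyl member would have the lower barrier holds: the barrier in electronic energy above the separated molecules at ωB97M-V/def2-TZVP//B3LYP-D3(BJ)/def2-SVP in the gas phase for the methyl member, 22.9 kcal/mol, is lower than that for the chloro member, 24.4 kcal/mol. Turning to the size of the difference, the blind forecast of 1.5 kcal/mol for the gap by which the methyl member would lie below the other, both barriers taken in electronic energy above the separated molecules at ωB97M-V/def2-TZVP//B3LYP-D3(BJ)/def2-SVP in the gas phase, came out exactly right, which counts as a hit. In the calculation, the barrier in electronic energy above the separated molecules at ωB97M-V/def2-TZVP//B3LYP-D3(BJ)/def2-SVP in the gas phase of the chloro member lies 1.5 kcal/mol above that of the methyl member.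

By bond order is meant the Wiberg bond order in the IAO basis, by charge the IAO charge, at B3LYP-D3(BJ)/def2-SVP. The bonds to ask about are C2-C4, which forms at the carbon next to C8, and C5-C9, which forms at the other end of the diene. For these two bonds, at the transition state of the chloro member, C5-C9 and C2-C4 are about equally far along. How evenly the bonds change is the next question, and the synchronicity at the transition state of the chloro member, 0.94, is larger than that at the transition state of the methyl member, 0.85. On the position of the saddle point along the path, the transition state is early in both members. For the remaining measures, the two members are about the same in the mean share of their change in bond order that the two forming bonds have made, the charge on C5, the charge on C2, the charge on C9 and the charge on C4, all at the transition state.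

The step closes a ring of six atoms in `CO[C@@H:9]1[CH2:5][CH:7]=[C:8](C)[CH2:2][C@H:4]1[N+](=O)[O-]` and `CO[C@@H:9]1[CH2:5][CH:7]=[C:8](Cl)[CH2:2][C@H:4]1[N+](=O)[O-]`, where C7-C8 rises to a double bond, C2-C8, C5-C7 and C4-C9 drop to single bonds, and the varied group stays on C8. Where the step ends, the reaction energy in electronic energy between the separate, relaxed molecules of the two sides at ωB97M-V/def2-TZVP//B3LYP-D3(BJ)/def2-SVP in the gas phase for the methyl member, -46.1 kcal/mol, and that for the chloro member, -45.6 kcal/mol, are about the same. For the same pair, the barrier in electronic energy above the separated molecules at B3LYP-D3(BJ)/def2-SVP in the gas phase for the methyl member, 15.4 kcal/mol, is lower than that for the chloro member, 17.6 kcal/mol.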